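Let us start with what the forecaster could see, and what it could not. It had the structures, the list of bonds that change, the level of theory and the medium. It had no number from the calculation: no energy, no length, no bond order. So put yourself in the same seat and look at the drawing with me.

The reactant is `O=[C:7]1[CH2:4][C@@H:9](c2ccccc2F)[O:1]1`. Count the ring: O1, C7, C4 and C9, four atoms. C7 carries the carbonyl oxygen, C4 is a methylene, and C9 bears a hydrogen and a phenyl ring with fluorine in the ortho position. What comes out? Two molecules, `O=[C:7]=[O:1]` and `[CH2:4]=[CH:9]c1ccccc1F`. Which bonds have to go? Two ring bonds break, C4-C7 and C9-O1. The other two ring bonds stay. C4-C9 rises to a double bond in the alkene, and O1-C7 rises to a double bond in carbon dioxide.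

What did the forecaster make of this? It reasoned that stretching C9-O1 should put partial positive charge on C9, a benzylic carbon that the aryl ring could stabilise. The forecaster thought the ortho fluorine would reduce that stabilisation only a little. From this the forecaster concluded that C9-O1 would be clearly the longer of the two breaking bonds at the transition state, and that C4-C7 would be somewhat shorter and would still keep appreciable bonding.

How high did it think the climb would be? The forecaster argued that both ring bonds would have to weaken with only a small return until carbon dioxide was almost formed. It judged that the benzylic stabilisation should bring the cost down relative to a ring without the aryl group. The forecaster judged those two arguments enough to name a figure for the electronic barrier.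

And the look of the transition state? The forecaster judged the overall reaction strongly exothermic, so it expected a transition state that was not very late. It pictured a central geometry, about midway between reactant and separated products.

Now to the calculation, one question at a time. How high is the climb? Unless something else is named, an energy here is an electronic energy at ωB97M-V/def2-TZVP on geometries from B3LYP-D3(BJ)/def2-SVP in the gas phase, and a barrier is counted from the reactant at its lowest located minimum. The barrier in electronic energy above the reactant at its lowest located minimum in the gas phase, always with the saddle point and the minima on both sides as optimised at B3LYP-D3(BJ)/def2-SVP, comes to 32.9 kcal/mol at B3LYP-D3(BJ)/def2-SVP, 32.1 kcal/mol at B3LYP-D3(BJ)/6-31G(d), 35.5 kcal/mol at PBE0-D3(BJ)/def2-TZVP, 37.8 kcal/mol at ωB97X-D/6-311+G(d,p) and 40.0 kcal/mol at ωB97M-V/def2-TZVP. The blind forecast of 36.0 kcal/mol for the barrier in electronic energy above the reactant at its lowest located minimum at ωB97M-V/def2-TZVP//B3LYP-D3(BJ)/def2-SVP in the gas phase came out 4.0 kcal/mol too low.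

What does a surrounding continuum do to this climb? Going from the gas phase to the SMD (solvation model based on density) continuum model of toluene at B3LYP-D3(BJ)/def2-SVP, in electronic energy, lowers the barrier, counted from the reactant at its lowest located minimum, by 2.5 kcal/mol, and going from the gas phase to the SMD (solvation model based on density) continuum model of acetonitrile at B3LYP-D3(BJ)/def2-SVP, in electronic energy, lowers the barrier, counted from the reactant at its lowest located minimum, by 5.4 kcal/mol. For the whole reaction, the calculation has a reaction energy of -8.9 kcal/mol in electronic energy between the separate, relaxed molecules of the two sides at ωB97M-V/def2-TZVP//B3LYP-D3(BJ)/def2-SVP in the gas phase.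

Now the saddle point itself. What kind of stationary point do you have in front of you? The optimised structure has a single imaginary frequency of 748i cm-1, and the path has a single stage.

Begin with the carbon-carbon bond of the ring that breaks. The path opens with C4-C7 measuring 1.53 Å at the reactant end of the path and reaches C4-C7 measuring 1.72 Å at the transition state. The forecast of 1.88 Å for C4-C7 came out 0.16 Å too long.

And the carbon-oxygen bond that breaks? Here you start at C9-O1 measuring 1.46 Å at the reactant end of the path and arrive at C9-O1 measuring 2.24 Å at the transition state. The forecast of 2.08 Å for C9-O1 came out 0.16 Å too short.

How does the motion across the saddle share itself out? C4-C7 makes up 73% of the stretching of the two breaking bonds in the imaginary mode, and C9-O1 makes up 27% of the stretching of the two breaking bonds in the imaginary mode.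

How far have the bonds come? The bond orders are of Wiberg's kind, in the IAO basis and the charges are IAO charges, at B3LYP-D3(BJ)/def2-SVP. The two breaking bonds show a C4-C7 bond order of 0.63 at the transition state and a C9-O1 bond order of 0.16. The two remaining ring bonds stand at a C4-C9 bond order of 1.21 and an O1-C7 bond order of 1.49. C4-C7 has covered 33% of the way to its product bond order, and C9-O1 has covered 82% of the way to its product bond order. On average the two breaking bonds stand at 58% of their change in bond order. Concerning the position of the transition state on the path, the blind forecast that the transition state would be central holds: the saddle point is central.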